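Seeing `[CH:2](=[CH:5]\[C@@H]1[C@](C)(O)CC[C@H]2C(CCC[C@]12C)(C)C)/C(=O)C.[CH:4]1=[CH:9]C[CH:6]=[CH:1]1.c1cc(Nc2c(c(=O)c2Nc2ccccc2)=O)ccc1>>C1C[C@]2(C)[C@@H]([C@](CC[C@H]2C(C)(C1)C)(C)O)[C@@H:5]1[C@H:9]2[CH:4]=[CH:1][C@@H:6]([C@H:2]1C(C)=O)C2.c1cccc(c1)Nc1c(=O)c(c1Nc1ccccc1)=O`, the forecaster thought that the diphenylsquaramide should change none of its own bonds and should work on the ketone oxygen through its two nitrogen-hydrogen groups. The drawing shows a Diels-Alder reaction of an unsaturated carbonyl compound with a squaramide beside it. The forecaster had the drawings, the bonds that change, the method and the questions, and no number.

Let us read the board before we go on. In the substrate, C2 and C5 are the two alkene carbons, with the ketone on C2 and the ring system on C5. In the cyclopentadiene, C9 and C6 are the carbons at the ends of the diene, and a methylene carbon joins them. Two bonds form, C5-C9 and C2-C6. C4-C1 becomes a double bond, while C2-C5, C9-C4 and C1-C6 each drop to a single bond.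

Now we follow the forecast. The forecaster reasoned that the diphenylsquaramide would make the enone a better acceptor and polarise its double bond. It reasoned that the ketone would place the largest acceptor coefficient on C5, so C5-C9 should be ahead of C2-C6. The forecaster expected the diphenylsquaramide to widen that gap by placing more positive character on C5. It expected the large ring system on C5 to keep C9 from approaching as closely as in an unsubstituted enone; that should hold the difference between the two lengths in check.

For the height, the forecaster reasoned from a simple enone and cyclopentadiene. The forecaster expected the bound partners to give up part of their contact, and that should add to the height. Substitution at C5 should add more, while the activation by the diphenylsquaramide should take some away.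

Now we bring in the calculation. Geometries and energies stem from the neural network potential OrbMol v2. The potential imitates ωB97M-V/def2-TZVPD. Energies and geometries both carry a correction from a small network taught on related steps at the potential's target DFT level. Gas-phase electronic energy is meant, measured from the minimum on the reactant side; at the reactant end the molecules form a single complex.

We take the height of the step to begin with. The computation gives a barrier that comes to 27.1 kcal/mol. The blind forecast of 14.0 kcal/mol for the barrier proved 13.1 kcal/mol too low. For the whole step we have a reaction energy of -10.1 kcal/mol between the two end minima, with the products together as one complex. Only one starting conformer and arrangement of the partners was followed.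

Next come the bonds themselves. Bond orders are Wiberg values, from GFN2-xTB. The product has C5-C9 measuring 1.57 Å at the end of the path and C2-C6 at 1.58 Å at the path's end. The two new bonds show a C5-C9 bond order of 0.40 in the transition structure and a C2-C6 bond order of 0.20. The alkene bond carries a C2-C5 bond order of 1.40. Around the diene we read a C9-C4 bond order of 1.42, a C4-C1 bond order of 1.39 and a C1-C6 bond order of 1.51.

We finish with the distances. The computed structure has C5-C9 at 2.10 Å in the transition state. The forecast of 2.10 Å for C5-C9 was right to the printed digit. The other new bond comes in with C2-C6 at 2.40 Å at the saddle. The forecast of 2.50 Å for C2-C6 ended up 0.10 Å too long. The drawing leaves out a hydrogen bond from a hydrogen on nitrogen of the diphenylsquaramide to a carbonyl oxygen (two bonds from C2), present at all three points. The drawing leaves out a hydrogen bond from another hydrogen on nitrogen of the diphenylsquaramide to a carbonyl oxygen (two bonds from C2), present at all three points. The carbonyl group on the alkene lies under the diene (endo), and the other approach is not told here.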